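Which bonds have to be made and broken in `O=[C:4]1[CH2:5][C@@:2](c2ccncc2)(C(F)(F)F)[O:3]1>>O=[C:4]=[O:3].FC(F)(F)[C:2](c1ccncc1)=[CH2:5]`, and what barrier does the calculation give for that change? As drawn, from left to right, this step is a loss of carbon dioxide from a beta-lactone ([2+2] cycloreversion to an alkene). Two bonds have to break, C5-C4 and C2-O3, and these are opposite edges of the ring. The other two ring bonds stay in place: C5-C2 rises to a double bond and O3-C4 rises to a double bond. No connection arises between atoms that were apart in the reactant. The reactant, `O=[C:4]1[CH2:5][C@@:2](c2ccncc2)(C(F)(F)F)[O:3]1`, is a four-membered ring made of C2, O3, C4 and C5. C4 is the carbonyl carbon: it holds an oxygen outside the ring by a double bond, and its two ring neighbours are O3 and C5. O3 is the ring oxygen, joining C4 to C2. C5 is a methylene carbon with two hydrogens, set between C4 and C2. C2 bears a trifluoromethyl group and a pyridine ring, the latter joined through the ring carbon opposite the ring nitrogen. With O3 and C5, these make four different groups on C2, and the drawing gives C2 a defined configuration. C4 departs with its two oxygens as carbon dioxide, `O=[C:4]=[O:3]`, in which C4 bears two double bonds. The other product, `[CH2:5]=[C:2](c1ccncc1)C(F)(F)F`, has no stereocentre: its new double bond joins C2, which bears the trifluoromethyl group and the pyridine ring, to C5, now a terminal methylene end. On geometries from B3LYP-D3(BJ)/def2-SVP throughout: electronic energies in the gas phase, with barriers from the reactant at its lowest located minimum. This step's barrier reads 40.1 kcal/mol at B3LYP-D3(BJ)/def2-SVP and 46.5 kcal/mol at ωB97M-V/def2-TZVP, a move by +6.4 kcal/mol. In its class, 166 steps computed alike, the same change comes to +6.4 kcal/mol in the median and to between +4.3 kcal/mol and +8.0 kcal/mol in eight of ten: this step lies inside that span. Add the class's median to a barrier at B3LYP-D3(BJ)/def2-SVP: in eight of ten or more of these steps the sum lay within 2.1 kcal/mol of the barrier at ωB97M-V/def2-TZVP; on a next step of the class allow for as much. Tried on this step: 46.5 kcal/mol expected, 46.5 kcal/mol found at ωB97M-V/def2-TZVP: off by 0.0 kcal/mol, inside the allowance.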